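What does a nitro group in place of a chlorine atom do to the barrier of this rearrangement?

The chloro member is `C=C(Cl)CCC(=C)Cl` and the nitro member is `C=C(CCC(=C)[N+](=O)[O-])[N+](=O)[O-]`. The step itself, drawn for the chloro member, is `Cl[C:6](=[CH2:1])[CH2:5][CH2:2][C:3](Cl)=[CH2:7]>>Cl[C:6]([CH2:1][CH2:7][C:3](Cl)=[CH2:2])=[CH2:5]`. C1-C7 forms and C5-C2 breaks. C6-C5 rises to a double bond and C1-C6 drops to a single bond, while C2-C3 rises to a double bond and C3-C7 drops to a single bond. The reacting atoms form a ring of six atoms, a chair at the transition state of both members.

Where does the group that changes sit? It stands on C6, with its twin on C3. C6 stays bonded to the same three partners throughout: C1, C5 and the group. It is next to C1, one end of the forming bond, and next to C5, one end of the breaking bond. C3 has the same place between C7 and C2.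

How high is the barrier for each group? Barriers are counted from the reactant at its lowest located minimum; unless something else is named they are given in electronic energy, in the gas phase, at ωB97M-V/def2-TZVP//B3LYP-D3(BJ)/def2-SVP. In the calculation, from the chloro member to the nitro member the barrier in electronic energy above the reactant at its lowest located minimum at ωB97M-V/def2-TZVP//B3LYP-D3(BJ)/def2-SVP in the gas phase goes down by 5.1 kcal/mol, from 35.1 kcal/mol to 30.0 kcal/mol.

What happens at the bond that forms, the one joining C1 to C7? C1-C7 at the transition state of the nitro member, 1.75 Å, is shorter than that bond at the transition state of the chloro member, 1.82 Å.

And at the breaking bond between C5 and C2? C5-C2 at the transition state of the nitro member, 1.75 Å, is shorter than that bond at the transition state of the chloro member, 1.81 Å.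

How do the two distances stand within one structure? For the two bonds in each, C1-C7 at the transition state of the chloro member, 1.82 Å, and C5-C2, 1.81 Å, are about the same, and C1-C7 at the transition state of the nitro member, 1.75 Å, and C5-C2, 1.75 Å, are about the same.

How far has each bond come on its way from reactant to product? By bond order is meant the Wiberg bond order in the IAO basis, at B3LYP-D3(BJ)/def2-SVP. C1-C7 has covered 66% of the way to its product bond order at the transition state of the chloro member, while C5-C2 has covered 34% of the way to its product bond order. Read against each other, C1-C7 is further along than C5-C2 at the transition state of the chloro member. The nitro structure has a pair of values of its own. C1-C7 has covered 71% of the way to its product bond order at the transition state of the nitro member, while C5-C2 has covered 29% of the way to its product bond order. Read against each other, at the transition state of the nitro member, C5-C2 is less advanced than C1-C7.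

Where on the path do the saddle points lie? The transition state is central in both members.

Where does the step end? In each member the product as drawn is the same compound as the reactant, with the labels moved round. The reaction energy in electronic energy between the separate, relaxed molecules of the two sides at ωB97M-V/def2-TZVP//B3LYP-D3(BJ)/def2-SVP in the gas phase for the chloro member, 0.0 kcal/mol, and that for the nitro member, 0.0 kcal/mol, are about the same.

Does the C1-C7 distance at the transition state go along with the barrier in this pair?

In this pair the lower barrier in electronic energy above the reactant at its lowest located minimum at ωB97M-V/def2-TZVP//B3LYP-D3(BJ)/def2-SVP in the gas phase goes with the shorter C1-C7 distance at the transition state.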